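Two new bonds have to be made in `Cl[C:7]([CH:8]=[CH2:1])=[CH2:9].c1cncc(C[CH:3]=[O:2])c1>>Cl[C:7]1=[CH:8][CH2:1][C@H:3](Cc2cccnc2)[O:2][CH2:9]1`: C1-C3 forms and C9-O2 forms. The drawn structures show no bond that breaks outright, yet C3-O2 drops to a single bond, C1-C8 drops to a single bond, C7-C9 drops to a single bond, and C8-C7 rises to a double bond. The product carries a six-membered ring of C1, C3, O2, C9, C7 and C8, with the chlorine still on C7. As drawn, from left to right, this step is a hetero-Diels-Alder reaction of a diene with a heterodienophile.

What has to be known next is where the geometries come from. The saddle point and the minima on both sides were optimised at B3LYP-D3(BJ)/def2-SVP, and every other level below is a single point on those geometries. At the saddle point the reacting atoms form a ring of six atoms, and its shape is endo.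

Three questions stay open. How high does the saddle point stand? How much energy lies between the two sides? And how far do those two numbers differ from level to level?

Here the level is B3LYP-D3(BJ)/def2-SVP in the gas phase, energies are told in electronic energy and a barrier is measured from the separated molecules, save where something else is named. For the geometry's own level the calculation finds a barrier that comes to 17.4 kcal/mol above the separated molecules, in electronic energy at B3LYP-D3(BJ)/def2-SVP in the gas phase. Between the two sides it yields a -29.5 kcal/mol reaction energy between the separate, relaxed molecules of the two sides, in electronic energy at B3LYP-D3(BJ)/def2-SVP in the gas phase.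

Can one number at one level be taken alone? The sceptic asks the next level. Take B3LYP/def2-SVP. Its single point carries a barrier that comes to 29.3 kcal/mol above the separated molecules, in electronic energy at B3LYP/def2-SVP//B3LYP-D3(BJ)/def2-SVP in the gas phase. The two sides are then separated by a -23.5 kcal/mol reaction energy between the separate, relaxed molecules of the two sides, in electronic energy at B3LYP/def2-SVP//B3LYP-D3(BJ)/def2-SVP in the gas phase. In electronic energy in the gas phase, the change from B3LYP-D3(BJ)/def2-SVP to B3LYP/def2-SVP//B3LYP-D3(BJ)/def2-SVP raises the barrier, counted from the separated molecules, by 11.9 kcal/mol.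

What does another functional say on the same basis set? The level to ask is ωB97X-D/def2-SVP. Its single point carries a barrier that comes to 21.6 kcal/mol above the separated molecules, in electronic energy at ωB97X-D/def2-SVP//B3LYP-D3(BJ)/def2-SVP in the gas phase. For the two sides there comes a -35.1 kcal/mol reaction energy between the separate, relaxed molecules of the two sides, in electronic energy at ωB97X-D/def2-SVP//B3LYP-D3(BJ)/def2-SVP in the gas phase. In electronic energy in the gas phase, the change from B3LYP-D3(BJ)/def2-SVP to ωB97X-D/def2-SVP//B3LYP-D3(BJ)/def2-SVP raises the barrier, counted from the separated molecules, by 4.2 kcal/mol.

Two levels remain, and they share a functional and differ in basis set. What does each of them give? Begin with M06-2X/6-31G(d). Its single point carries a barrier that comes to 20.9 kcal/mol above the separated molecules, in electronic energy at M06-2X/6-31G(d)//B3LYP-D3(BJ)/def2-SVP in the gas phase. The two sides stand apart by a -36.0 kcal/mol reaction energy between the separate, relaxed molecules of the two sides, in electronic energy at M06-2X/6-31G(d)//B3LYP-D3(BJ)/def2-SVP in the gas phase. In electronic energy in the gas phase, the change from B3LYP-D3(BJ)/def2-SVP to M06-2X/6-31G(d)//B3LYP-D3(BJ)/def2-SVP raises the barrier, counted from the separated molecules, by 3.5 kcal/mol.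

That leaves M06-2X/6-311+G(d,p). Its single point carries a barrier that comes to 23.5 kcal/mol above the separated molecules, in electronic energy at M06-2X/6-311+G(d,p)//B3LYP-D3(BJ)/def2-SVP in the gas phase. For the two sides the calculation has a -30.7 kcal/mol reaction energy between the separate, relaxed molecules of the two sides, in electronic energy at M06-2X/6-311+G(d,p)//B3LYP-D3(BJ)/def2-SVP in the gas phase. In electronic energy in the gas phase, the change from B3LYP-D3(BJ)/def2-SVP to M06-2X/6-311+G(d,p)//B3LYP-D3(BJ)/def2-SVP raises the barrier, counted from the separated molecules, by 6.1 kcal/mol.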